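`C/[CH:6]=[CH:10]\CO.Fc1c(F)c(F)c([C:1](=[O:5])[O:3][OH:7])c(F)c1F>>C[C@@H:6]1[C@H:10](CO)[O:7]1.Fc1c(F)c(F)c([C:1]([OH:5])=[O:3])c(F)c1F`

`C/[CH:6]=[CH:10]\CC#N.Fc1c(F)c(F)c([C:1](=[O:5])[O:3][OH:7])c(F)c1F>>C[C@H:6]1[C@@H:10](CC#N)[O:7]1.Fc1c(F)c(F)c([C:1]([OH:5])=[O:3])c(F)c1F`

As drawn, from left to right, either reaction is an epoxidation of an alkene by a peracid (the Prilezhaev reaction).

The single change between the two drawings: the group on C10 is hydroxymethyl in the hydroxymethyl member and cyanomethyl in the cyanomethyl member. C10 is itself a reacting atom, one that gains a bond to oxygen, so the group sits directly on it, joined through its methylene carbon. Rest of the alkene, same in both: a cis double bond between C6 and C10, with a methyl group on C6. The partner is also the same in both, pentafluoroperbenzoic acid. Its pentafluorophenyl ring bears C1; C1 is double-bonded to O5 and single-bonded to O3; then comes the peroxy chain, O3 to O7, with H7 on O7.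

Bond changes, the same for both members. O7 goes over to the alkene: C6-O7 and C10-O7 form, and O7-O3 breaks. H7 goes over to the carbonyl oxygen: O7-H7 breaks and H7-O5 forms. C6-C10 drops to a single bond, C1-O5 drops to a single bond, and O3-C1 rises to a double bond.

Each member ends in an epoxide, a three-membered ring of two carbons and one oxygen, with the methyl group on one ring carbon and the varied group on the other. The second product, common to both, is pentafluorobenzoic acid, with C1 double-bonded to O3 and the former H7 on O5.

Which barrier is the lower is said only for gaps over 1.0 kcal/mol; every barrier below is an electronic energy at B3LYP-D3(BJ)/def2-SVP; the zero of both barriers is the separated molecules; each structure is the one optimised in the gas phase, with the solvent model added by a single-point calculation.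

The barriers in the gas phase are 3.4 kcal/mol for the hydroxymethyl member and 8.8 kcal/mol for the cyanomethyl member, a gap of 5.4 kcal/mol with the hydroxymethyl member as the lower.

In a conductor-like polarizable continuum model of toluene the barrier is 3.5 kcal/mol for the hydroxymethyl member and 7.8 kcal/mol for the cyanomethyl member: the two lie 4.3 kcal/mol apart, and the hydroxymethyl member has the lower barrier.

The barriers move by +0.1 kcal/mol for the hydroxymethyl member and by -1.0 kcal/mol for the cyanomethyl member between the gas phase and the conductor-like model of toluene; the gap between the two, counted as the cyanomethyl member's barrier less the hydroxymethyl member's, changes from +5.4 kcal/mol to +4.3 kcal/mol, by 1.1 kcal/mol.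

Among 549 counted pairs that 402 reactions of the class form, the same change of medium moves a barrier by 0.8 kcal/mol in the median and a pair's gap by 0.3 kcal/mol, sizes without sign; eight of ten gaps move by 0.7 kcal/mol or less; 388 of the pairs have a gap that is called in the gas phase: in the conductor-like model of toluene the order is kept in 357 of these, turned round in none and too close to call in 31; this pair is among those counted.

With a further pair of the class in view, what the gap is in the gas phase serves as the estimate in the conductor-like model of toluene, and eight of ten stay within 0.7 kcal/mol of that; a barrier by itself moves by 0.8 kcal/mol in the median, at least twice as far as a gap (0.3 kcal/mol); these numbers are on the change of medium alone, not on how true the continuum model is.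

Here the gap moves by 1.1 kcal/mol, which is beyond the allowance of 0.7 kcal/mol; the pair's order holds: the hydroxymethyl member has the lower barrier in the gas phase and in the conductor-like model of toluene.

How often such an estimate holds was counted on some computed cases of the class; for further cases it may hold less often.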